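Let us put the step on the board, `CC(C)C/[C:7](=[N:8]\C)[CH:1]=[C:5](C)[CH3:9]>>CC(C)C/[C:7]([NH:8]C)=[CH:1]/[C:5](C)=[CH2:9]`, and name the two bonds it turns on: H9-N8 has to form and H9-C9 has to break. C9 is a methyl carbon on C5, C5 is double-bonded to C1, C1 is joined to C7, and C7 is double-bonded to N8, which carries a methyl group of its own. Between the two drawings the chain changes too: C9-C5 rises to a double bond, C1-C7 rises to a double bond, C5-C1 drops to a single bond and C7-N8 drops to a single bond. As drawn, from left to right, this step is a [1,5] sigmatropic shift of hydrogen from a methyl group, cis to the imine carbon and facing the lone pair of nitrogen, to the nitrogen of a 1-azadiene, giving a dienamine.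

We take the saddle point and the minima on both sides as optimised at B3LYP-D3(BJ)/def2-SVP in the gas phase, and every other level we use is a single point on those geometries. What do we want to know? How high does the saddle point stand above the reactant at each level? How far apart do the levels lie on this one barrier? And what separates reactant from product at each of them? One convention goes on the board: energies are given in electronic energy at B3LYP-D3(BJ)/def2-SVP in the gas phase and a barrier is counted from the reactant at its lowest located minimum, unless something else is named.

We begin with the shifts, one level at a time, each starting from the level of the geometry. Take another functional on the same basis set: from B3LYP-D3(BJ)/def2-SVP to PBE0-D3(BJ)/def2-SVP//B3LYP-D3(BJ)/def2-SVP the barrier, counted from the reactant at its lowest located minimum, falls by 1.9 kcal/mol; both barriers are in electronic energy in the gas phase. A third functional on that basis set comes next, and from B3LYP-D3(BJ)/def2-SVP to ωB97X-D/def2-SVP//B3LYP-D3(BJ)/def2-SVP the barrier, counted from the reactant at its lowest located minimum, rises by 1.3 kcal/mol; both barriers are in electronic energy in the gas phase. Now we keep that functional and change the basis set, and from B3LYP-D3(BJ)/def2-SVP to ωB97X-D/def2-TZVP//B3LYP-D3(BJ)/def2-SVP the barrier, counted from the reactant at its lowest located minimum, rises by 3.1 kcal/mol; both barriers are in electronic energy in the gas phase. The final level has that basis set with one further functional, and from B3LYP-D3(BJ)/def2-SVP to M06-2X/def2-TZVP//B3LYP-D3(BJ)/def2-SVP the barrier, counted from the reactant at its lowest located minimum, rises by 3.1 kcal/mol; both barriers are in electronic energy in the gas phase.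

Now the barriers themselves, in the same order of levels. The calculation starts us with a barrier of 23.8 kcal/mol in electronic energy above the reactant at its lowest located minimum at B3LYP-D3(BJ)/def2-SVP in the gas phase. Next on the board we write a barrier of 21.9 kcal/mol in electronic energy above the reactant at its lowest located minimum at PBE0-D3(BJ)/def2-SVP//B3LYP-D3(BJ)/def2-SVP in the gas phase. Beneath it stands a barrier of 25.1 kcal/mol in electronic energy above the reactant at its lowest located minimum at ωB97X-D/def2-SVP//B3LYP-D3(BJ)/def2-SVP in the gas phase. The line after that carries a barrier of 26.9 kcal/mol in electronic energy above the reactant at its lowest located minimum at ωB97X-D/def2-TZVP//B3LYP-D3(BJ)/def2-SVP in the gas phase. At the foot of the column we have a barrier of 26.9 kcal/mol in electronic energy above the reactant at its lowest located minimum at M06-2X/def2-TZVP//B3LYP-D3(BJ)/def2-SVP in the gas phase.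

Now the two ends of the step, in that order again. The computed value to start from is a reaction energy that comes to 1.3 kcal/mol in electronic energy between the reactant and the product, each at its lowest located minimum at B3LYP-D3(BJ)/def2-SVP in the gas phase. Beside it we put a reaction energy that comes to 0.9 kcal/mol in electronic energy between the reactant and the product, each at its lowest located minimum at PBE0-D3(BJ)/def2-SVP//B3LYP-D3(BJ)/def2-SVP in the gas phase. Then comes a reaction energy that comes to 1.2 kcal/mol in electronic energy between the reactant and the product, each at its lowest located minimum at ωB97X-D/def2-SVP//B3LYP-D3(BJ)/def2-SVP in the gas phase. The next entry is a reaction energy that comes to 1.4 kcal/mol in electronic energy between the reactant and the product, each at its lowest located minimum at ωB97X-D/def2-TZVP//B3LYP-D3(BJ)/def2-SVP in the gas phase. The column closes with a reaction energy that comes to 0.4 kcal/mol in electronic energy between the reactant and the product, each at its lowest located minimum at M06-2X/def2-TZVP//B3LYP-D3(BJ)/def2-SVP in the gas phase.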